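Question: which bonds have to be made and broken, atom by atom, to carry the left side of `C[C:7](/[CH:3]=[C:4](/c1ccccc1F)[CH:2]=[CH2:8])=[C:9]=O>>C[C:7]1=[CH:3][C:4](c2ccccc2F)=[CH:2][CH2:8][C:9]1=O` into its right side?

As drawn, from left to right, this step is a six-electron ring closure of a dienylketene to a cyclohexa-2,4-dienone.

Answer: one bond forms, C9-C8, and no pair of bonded atoms comes apart; every other change is a change of drawn bond order. C9-C7 drops to a single bond. C3-C4 drops to a single bond. C2-C8 drops to a single bond. C7-C3 rises to a double bond. C4-C2 rises to a double bond.

The molecule on the left is an open chain running from C9 through C7, C3, C4 and C2 to C8, with a ketene at one end and a terminal alkene at the other. C9 is the ketene carbon that holds the oxygen, and C7 is the second ketene carbon. C8 is a terminal methylene carbon with two hydrogens. A methyl group stands on C7. C3 and C2 each bear one hydrogen. C4 bears a phenyl ring with a fluorine atom ortho to the point of attachment.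

The molecule on the right is a six-membered carbocyclic ketone with two carbon-carbon double bonds in the ring. In it, C9 is the carbonyl carbon, bonded to C7 and C8. C8 is a ring methylene carbon between C9 and C2.

Throughout this class one molecule becomes another; each reaction energy is the difference between the minima at the two ends of the path: what the product side has, less what the reactant side has; geometries, harmonic frequencies and energies are all computed at B3LYP-D3(BJ)/def2-SVP in the gas phase; 298.15 K, every species an ideal gas at 1 atm.

For this step the calculation gives a reaction energy of -33.6 kcal/mol in electronic energy and of -30.8 kcal/mol in free energy: its correction is +2.8 kcal/mol.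

The entropy term alone comes to +2.0 kcal/mol: as many molecules leave as entered, and what changes is mostly vibration; the remaining +0.8 kcal/mol of the correction comes from zero-point energy and thermal enthalpy.

For the 550 computed steps of whatever class in which one molecule becomes another, the largest with 23 non-hydrogen atoms, the median correction is +0.7 kcal/mol, four in five from -1.8 kcal/mol to +3.6 kcal/mol; for any such step of a class not counted here: add 0.7 kcal/mol to its electronic reaction energy; margin 2.9 kcal/mol.

For the 67 steps counted in this class alone the correction has a median of +2.8 kcal/mol and spans +2.4 kcal/mol to +3.3 kcal/mol in four cases of five; the step told here stands inside that range.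

The reaction energy in free energy of a further step of this class is estimated by its electronic reaction energy plus 2.8 kcal/mol, the margin being 0.5 kcal/mol, that range's farthest reach from its median; it is the correction's spread that the margin measures: how accurate the reaction energy is at this level is another matter.

Worked on this step, the rule by the count of molecules gives -32.9 kcal/mol; computed: -30.8 kcal/mol; 2.1 kcal/mol apart, inside the count's margin of 2.9 kcal/mol.

The class's rule on this step: -33.6 kcal/mol plus 2.8 kcal/mol gives -30.8 kcal/mol, which is the computed value to the tenth; here the class's rule comes nearer.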